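`O=C/[CH:7]=[CH:8]/[CH2:3][SiH3:6]`

A formyl group sits on C7 and a silyl group on C3 of the reactant, and C8 stands between these two carbons, in the reaction as drawn: `O=C/[CH:7]=[CH:8]/[CH2:3][SiH3:6]>>O=C[C@@H:7]([CH:8]=[CH2:3])[SiH3:6]`. As drawn, from left to right, this step is a 1,3-silyl shift of an allylsilane. The reactant is a chain of four carbon atoms ending in silicon: the formyl carbon, C7, C8, C3, then Si6. The formyl carbon carries the oxygen by a double bond and also bears one hydrogen. C7 and C8 are joined by a double bond, each of them bears one hydrogen, and the formyl group and the C3 methylene stand trans across that bond as drawn. This double bond is conjugated with the carbon-oxygen double bond of the formyl group. C3 is a methylene carbon, bonded to C8 and Si6. Si6 bears three hydrogens, and no carbon group sits on silicon apart from C3. At C7, the atom that receives silicon, the substituents beyond the double bond are the formyl group and one hydrogen. Reactant and product hold the same atoms: nothing enters or leaves, and every hydrogen stays on its atom. Si6-C3 breaks and Si6-C7 forms. C3-C8 rises to a double bond, and C7-C8 drops to a single bond. The product has a new terminal vinyl group, made up of C8 and C3, and C7 is now a saturated carbon between that vinyl group and the formyl group. C7 bears the formyl group, the silyl group, the vinyl group and one hydrogen; these four different substituents make it a stereocentre, drawn with a defined configuration. Electronic energies in the gas phase, barriers from the reactant at its lowest located minimum; both levels on geometries from B3LYP-D3(BJ)/def2-SVP. The barrier of this step: 45.0 kcal/mol at B3LYP/def2-SVP; 43.2 kcal/mol at B3LYP-D3(BJ)/def2-SVP; the move, -1.8 kcal/mol. Among the 135 steps of its class computed alike the median move is -1.6 kcal/mol; between -2.6 kcal/mol and -0.4 kcal/mol lie eight of ten: this step lies inside that span. In eight of ten or more of these steps the class's median, added to the barrier at B3LYP/def2-SVP, gave the barrier at B3LYP-D3(BJ)/def2-SVP to within 1.2 kcal/mol: on a next step of the class computed alike allow for that much. This step's own sum, 43.4 kcal/mol, misses its barrier at B3LYP-D3(BJ)/def2-SVP by 0.2 kcal/mol: within the allowance; with nothing added the two barriers lie 1.8 kcal/mol apart; this step is itself among the 135 steps counted.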